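The bonds to be made and broken stand in `C1C[N+:3]([O-:2])=[CH:4]C1.COC(=O)CC[C:1]#[CH:5]>>COC(=O)CC[C:1]1=[CH:5][C@H:4]2CCC[N:3]2[O:2]1`: C4-C5 and O2-C1 form, and the drawing shows none that breaks outright. C4-N3 drops to a single bond, and C5-C1, a triple bond on the left, stands as a double bond on the right. In the five-membered ring of the left-hand molecule, N3 carries a formal positive charge and O2 a formal negative charge, and C4 is the ring carbon double-bonded to N3. In the other molecule, C5 is the terminal carbon with its hydrogen, and C1 carries a two-carbon chain ending in the methyl ester group. The product is neutral and carries another five-membered ring, made of C1, C5, C4, N3 and O2, fused to the old ring at C4 and N3.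

The step drawn here, read from left to right, is a 1,3-dipolar cycloaddition of a nitrone to an alkyne.

The saddle point of this step and the minima on both sides were optimised at B3LYP-D3(BJ)/def2-SVP in the gas phase, and at that saddle point the reacting atoms form a ring of five atoms. Every other level here is a single point on those geometries. How high is the barrier at the level of the optimisation? What do the other two levels give for it, and what for the reaction energy? By how much does each barrier differ?

Unless the sentence names something else, read every energy as electronic energy at B3LYP-D3(BJ)/def2-SVP in the gas phase and every barrier as measured from the separated molecules. The optimisation's own level gives a barrier of 3.9 kcal/mol above the separated molecules, in electronic energy at B3LYP-D3(BJ)/def2-SVP in the gas phase. Single points with the other basis set return a barrier of 3.8 kcal/mol above the separated molecules, in electronic energy at B3LYP-D3(BJ)/6-31G(d)//B3LYP-D3(BJ)/def2-SVP in the gas phase. The third level returns a barrier of 7.0 kcal/mol above the separated molecules, in electronic energy at ωB97X-D/def2-SVP//B3LYP-D3(BJ)/def2-SVP in the gas phase.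

Now the two sides of the step as relaxed molecules. The optimisation's own level gives a -53.0 kcal/mol reaction energy between the separate, relaxed molecules of the two sides, in electronic energy at B3LYP-D3(BJ)/def2-SVP in the gas phase. The single points with the other basis set come to a -54.8 kcal/mol reaction energy between the separate, relaxed molecules of the two sides, in electronic energy at B3LYP-D3(BJ)/6-31G(d)//B3LYP-D3(BJ)/def2-SVP in the gas phase. From the third level comes a -57.4 kcal/mol reaction energy between the separate, relaxed molecules of the two sides, in electronic energy at ωB97X-D/def2-SVP//B3LYP-D3(BJ)/def2-SVP in the gas phase.

Back to the barrier, level by level, in the same order.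

With B3LYP-D3(BJ)/def2-SVP as the reference, B3LYP-D3(BJ)/6-31G(d)//B3LYP-D3(BJ)/def2-SVP moves the barrier, counted from the separated molecules, by no more than 0.1 kcal/mol, in electronic energy in the gas phase: the two values count as about the same. With B3LYP-D3(BJ)/def2-SVP as the reference, ωB97X-D/def2-SVP//B3LYP-D3(BJ)/def2-SVP gives a barrier, counted from the separated molecules, that is 3.1 kcal/mol higher, in electronic energy in the gas phase. Outside that comparison, ωB97M-V/def2-TZVP, which benchmarks usually find more accurate, gives this step a barrier of 10.4 kcal/mol and a reaction energy of -52.6 kcal/mol on the same geometries.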